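`C[Si](C)(C)O[C:6]1=[C:8](F)[C:5](=[O:1])[C:10](=[O:9])[O:4]1>>C[Si](C)(C)O[C:6]([C:8](F)=[C:5]=[O:1])=[O:4].[C-:10]#[O+:9]`

`Fc1ccc([C:6]2=[C:8](F)[C:5](=[O:1])[C:10](=[O:9])[O:4]2)cc1>>[O+:9]#[C-:10].Fc1ccc([C:6](=[O:4])[C:8](F)=[C:5]=[O:1])cc1`

The two reactions shown share their class: either one, taken from left to right as drawn, is a loss of carbon monoxide from a furan-2,3-dione to an alpha-oxoketene.

Both reactions start from the same core: a five-membered ring of O4, C5, C6, C8 and C10, with a fluorine on C8, a carbonyl oxygen O1 on C5, a carbonyl oxygen O9 on C10, and a double bond between C6 and C8. That ring compound is the whole left-hand side of each reaction. The right-hand side holds two molecules: carbon monoxide, made of C10 and O9, and an open-chain ketene with O1, C5, C8 and C6 in a row and O4 on C6.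

The bond changes read the same for both members. Two ring bonds are gone on the right, O4-C10 and C10-C5, so the ring is open. O4-C6 rises to a double bond, C5-C8 rises to a double bond, and C8-C6 drops to a single bond. C10-O9, a double bond on the left, is the triple bond of carbon monoxide on the right.

One group differs, the one on C6. In the trimethylsiloxy member it is an oxygen carrying a silicon with three methyl groups. In the 4-fluorophenyl member it is a benzene ring with a fluorine para to its link to C6. On both sides of each reaction the group is bonded directly to C6, an atom whose bonds change: a ring carbon on the left, a carbonyl carbon on the right. The silicon and the para fluorine lie further off.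

Right-hand side less left-hand side, taken between the separate, relaxed molecules of the two sides: that is either member's reaction energy; only the level changes; the reaction energies stay electronic and in the gas phase; lower means further towards the negative; at 1.0 kcal/mol or less apart, two reaction energies are too close to call; at neither level is a structure relaxed again: reactants and products stand as optimised at B3LYP-D3(BJ)/def2-SVP.

The reaction energies at M06-2X/def2-TZVP are 11.2 kcal/mol (the trimethylsiloxy member) and 24.8 kcal/mol (the 4-fluorophenyl member): a difference of 13.6 kcal/mol, and the trimethylsiloxy member lies lower.

For the reaction energy at ωB97M-V/def2-TZVP the calculation returns 10.7 kcal/mol for the trimethylsiloxy member and 23.2 kcal/mol for the 4-fluorophenyl member; the difference comes to 12.5 kcal/mol, and the lower value belongs to the trimethylsiloxy member.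

The difference, the 4-fluorophenyl member's reaction energy less the trimethylsiloxy member's, is itself a reaction energy: that of a formal exchange, the 4-fluorophenyl member's reaction run forwards and the trimethylsiloxy member's run backwards.

The shifts from M06-2X/def2-TZVP to ωB97M-V/def2-TZVP are -0.5 kcal/mol (the trimethylsiloxy member) and -1.6 kcal/mol (the 4-fluorophenyl member); with its sign, the difference is +13.6 kcal/mol before and +12.5 kcal/mol after the change, 1.1 kcal/mol apart.

For this class the count runs over 391 pairs, which draw on 284 reactions: signs aside, the median is 0.7 kcal/mol for a reaction energy's shift and 0.2 kcal/mol for a difference's change, and 0.8 kcal/mol bounds the change in eight pairs out of ten; a lower member is named at M06-2X/def2-TZVP in 229 pairs; at ωB97M-V/def2-TZVP that member stays lower in 212, gives way in none, and the call is too close in 17; the pairs counted for the class include this pair.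

For one more pair from the class, the difference at M06-2X/def2-TZVP serves as the estimate at ωB97M-V/def2-TZVP, to within 0.8 kcal/mol eight times out of ten; of the 229 ranked pairs the ranking survives in 212; single reaction energies are shifted at least twice as much, 0.7 kcal/mol against 0.2 kcal/mol in the median; whether either level is right in itself, these counts do not say.

For this pair the rule is off by 1.1 kcal/mol, a miss outside the 0.8 kcal/mol that covers eight pairs in ten; the ranking is the same both times: the trimethylsiloxy member lies lower at M06-2X/def2-TZVP and at ωB97M-V/def2-TZVP.

How often such an estimate holds was counted on some computed cases of the class; for further cases it may hold less often.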